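The forecaster could see the two structures, the bonds that change, the level and the medium, and it could see no number of the calculation. The reaction as drawn is `c1csc(/[CH:4]=[CH:3]/[CH:1]=[CH2:2])c1.FC[CH:7]=[O:5]>>FC[C@H:7]1[CH2:2][CH:1]=[CH:3][C@@H:4](c2cccs2)[O:5]1`. As drawn, from left to right, this step is a hetero-Diels-Alder reaction of a diene with a heterodienophile. Partner A is `[CH2:2]=[CH:1]/[CH:3]=[CH:4]/c1cccs1`, which bears C1, C2, C3 and C4, and partner B is `[O:5]=[CH:7]CF`, which bears O5 and C7. The thienyl ring stands on C4, C2 is the unsubstituted end of the diene, and the fluoromethyl group stands on C7. Two bonds form, C2-C7 and C4-O5, and a six-membered ring closes. C7-O5 drops to a single bond, C2-C1 and C3-C4 drop to a single bond, and C1-C3 rises to a double bond.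

The forecaster reasoned that the thienyl group would raise the occupied orbital of the diene, with the largest coefficient at C2. It reasoned that the fluoromethyl group would lower the carbonyl orbital and make C7 electrophilic. The forecaster concluded that the pairing of C2 with C7 would dominate, and it expected a short C2-C7 distance at the saddle point. The thienyl group should also stabilise the partial positive charge developing at C4, and that should hold back the carbon-oxygen bond further. The forecaster judged the oxygen to be the less nucleophilic partner, and it expected a long C4-O5 distance at the saddle point. The forecaster reasoned that the carbonyl pi bond would be a poor reaction partner, and that the matching of the two substituents should still pull the barrier down. The forecaster reasoned that the carbon-carbon bond alone would be substantially formed and the diene only partly rearranged, and it concluded that the transition state would lie midway along the path.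

The calculation can be followed from the geometry onward. The new carbon-carbon bond ends with a C2-C7 distance of 1.53 Å at the product end of the path, and the optimised saddle point has a C2-C7 distance of 1.91 Å at the transition state. The forecast of 2.02 Å for C2-C7 turned out 0.11 Å too long, which counts as a hit. The carbon-oxygen bond ends with a C4-O5 distance of 1.42 Å at the product end of the path, and the saddle point has a C4-O5 distance of 2.23 Å at the transition state. The forecast of 2.65 Å for C4-O5 turned out 0.42 Å too long.

How far have the bonds come at that point? Charges are IAO charges and bond orders are Wiberg bond orders in the IAO basis, at B3LYP-D3(BJ)/def2-SVP. The two new bonds appear as C2-C7 with a bond order of 0.54 at the transition state and C4-O5 with a bond order of 0.25. The four-carbon chain has C1-C3 with a bond order of 1.45, C2-C1 with a bond order of 1.34 and C3-C4 with a bond order of 1.41. The carbonyl group has C7-O5 with a bond order of 1.42. C2-C7 stands at 53% of its change in bond order, and C4-O5 stands at 25% of its change in bond order. On average the two forming bonds stand at 39% of their change in bond order, and the pair of new bonds has a synchronicity of 0.64 at the transition state. The blind forecast that the transition state would be central does not hold: this is an early transition state. The path has a single stage, and along the path C4-O5 lags behind C2-C7.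

The electrons can be traced across the two partners. Partner A has given up 0.28 e of charge at the transition state, and partner B has taken up 0.28 e of charge at the transition state. The path runs from a charge of -0.38 e on O5 at the reactant end of the path to a charge of -0.50 e on O5 at the transition state. Between the frontier orbitals of the separate molecules, the gap from the HOMO of partner B to the LUMO of partner A at B3LYP-D3(BJ)/def2-SVP, 5.7 eV, is larger than the gap from the HOMO of partner A to the LUMO of partner B at B3LYP-D3(BJ)/def2-SVP, 4.3 eV.

The energies remain. The level is ωB97M-V/def2-TZVP//B3LYP-D3(BJ)/def2-SVP in the gas phase, the energies are given in enthalpy and a barrier is counted from the separated molecules, unless something else is named. The step as a whole has a reaction energy of -22.6 kcal/mol in enthalpy between the separate, relaxed molecules of the two sides at ωB97M-V/def2-TZVP//B3LYP-D3(BJ)/def2-SVP in the gas phase. The cost of reaching the saddle point can be split between the partners and their contact. The 22.9 kcal/mol of electronic energy to distort partner A, the 16.7 kcal/mol of electronic energy to distort partner B and the electronic interaction energy of -25.2 kcal/mol between them add up to the barrier of 14.4 kcal/mol in electronic energy above the separated molecules at B3LYP-D3(BJ)/def2-SVP in the gas phase. The climb for the step comes out as a 21.2 kcal/mol barrier in enthalpy above the separated molecules at ωB97M-V/def2-TZVP//B3LYP-D3(BJ)/def2-SVP in the gas phase. The blind forecast of 22.0 kcal/mol for the barrier in enthalpy above the separated molecules at ωB97M-V/def2-TZVP//B3LYP-D3(BJ)/def2-SVP in the gas phase turned out 0.8 kcal/mol too high, which counts as a hit.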